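Let us look at what sits around the reacting atoms in these two molecules: `COC(=O)C[C:1](=[CH2:4])[CH2:8][S@@:7](C)=[O:9]` and `CCOC(=O)[C:1](=[CH2:4])[CH2:8][S@:7](C)=[O:9]`. Both have the methylene C8 between S7 and C1. S7 also holds a methyl group and O9, and C1 is double-bonded to the methylene C4. In the step we are drawing, C4-O9 forms and C8-S7 breaks. C1-C8 rises to a double bond, C4-C1 drops to a single bond, and S7-O9 drops to a single bond.

One thing differs between the two: the group on C1. That atom forms and breaks no bond itself, yet it stands in the middle of the reacting atoms. In the (methoxycarbonyl)methyl member a methylene lies between C1 and the ester group. In the ethoxycarbonyl member the ester group sits directly on C1.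

What would one make of that from the structures alone? The forecaster reasoned that the methylene would insulate the ester and leave an alkyl-like group on C1. The forecaster argued that an ester directly on C1 would pull electron density from the alkene and ease the approach of O9 to C4. It thought that this conjugation would persist through the transition state. The forecaster expected the ethoxycarbonyl member to have the lower barrier, and it judged the size of the gap.

The level is ωB97M-V/def2-TZVP//B3LYP-D3(BJ)/def2-SVP in the gas phase and the energies are given in electronic energy, unless something else is named; a barrier is counted from the reactant at its lowest located minimum. On the direction of the effect, the blind forecast that the ethoxycarbonyl member would have the lower barrier holds: the barrier in electronic energy above the reactant at its lowest located minimum at ωB97M-V/def2-TZVP//B3LYP-D3(BJ)/def2-SVP in the gas phase for the ethoxycarbonyl member, 23.7 kcal/mol, is lower than that for the (methoxycarbonyl)methyl member, 29.9 kcal/mol. The blind forecast of 2.0 kcal/mol for the gap by which the ethoxycarbonyl member would lie below the other, both barriers taken in electronic energy above the reactant at its lowest located minimum at ωB97M-V/def2-TZVP//B3LYP-D3(BJ)/def2-SVP in the gas phase, came out 4.2 kcal/mol too small. Across the pair, the barrier in electronic energy above the reactant at its lowest located minimum at ωB97M-V/def2-TZVP//B3LYP-D3(BJ)/def2-SVP in the gas phase of the ethoxycarbonyl member lies 6.2 kcal/mol below that of the (methoxycarbonyl)methyl member.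

Now we go to the transition states, where the reacting atoms form a ring of five atoms. Before we walk around that ring, we fix our yardstick: by bond order is meant the Wiberg bond order in the IAO basis, at B3LYP-D3(BJ)/def2-SVP. We start at the forming bond, C4-O9, on the carbon that ends the double bond. In length, C4-O9 at the transition state of the (methoxycarbonyl)methyl member, 2.07 Å, is longer than that bond at the transition state of the ethoxycarbonyl member, 1.97 Å. As for its bond order, the share of its change in bond order that C4-O9 has made at the transition state of the (methoxycarbonyl)methyl member, 38%, and that at the transition state of the ethoxycarbonyl member, 43%, are about the same.

Then we cross the ring to the breaking bond, C8-S7. Its distance comes out like this: C8-S7 at the transition state of the ethoxycarbonyl member, 2.36 Å, is shorter than that bond at the transition state of the (methoxycarbonyl)methyl member, 2.51 Å. On the bond-order side, the share of its change in bond order that C8-S7 has made at the transition state of the ethoxycarbonyl member, 46%, is smaller than that at the transition state of the (methoxycarbonyl)methyl member, 58%.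

Each member's own balance of its two bonds comes next. At the transition state of the (methoxycarbonyl)methyl member, C8-S7 is further along than C4-O9, while C8-S7 and C4-O9 are about equally far along at the transition state of the ethoxycarbonyl member. Along the path, the transition state is central in both members. At the product end of the step, the reaction energy in electronic energy between the separate, relaxed molecules of the two sides at ωB97M-V/def2-TZVP//B3LYP-D3(BJ)/def2-SVP in the gas phase for the (methoxycarbonyl)methyl member, 2.1 kcal/mol, is lower than that for the ethoxycarbonyl member, 3.2 kcal/mol. Beside all this goes a second pair of barriers on the board, and here the barrier in electronic energy above the reactant at its lowest located minimum at B3LYP-D3(BJ)/def2-SVP in the gas phase for the ethoxycarbonyl member, 12.5 kcal/mol, is lower than that for the (methoxycarbonyl)methyl member, 15.8 kcal/mol.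

Does the C8-S7 distance at the transition state go with the barrier here?

In this pair the lower barrier in electronic energy above the reactant at its lowest located minimum at ωB97M-V/def2-TZVP//B3LYP-D3(BJ)/def2-SVP in the gas phase goes with the shorter C8-S7 distance at the transition state.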